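Which bonds have to be made and broken in `COCc1cc[c:7]([O:1][C:3](SC)=[S:6])cc1>>COCc1cc[c:7]([S:6][C:3](SC)=[O:1])cc1`?

C7-S6 has to form and C7-O1 has to break. As drawn, from left to right, this step is a 1,3 shift of an aryl group from oxygen to sulfur in O-aryl thiono compounds. Let us read the reactant slowly, one atom at a time. It is a neutral molecule built on a benzene ring with two substituents para to each other. One is a methoxymethyl group. The other stands on C7, the ring carbon that bears O1. O1 links the ring to C3, and C3 carries three things: O1, a methylthio group through its sulfur, and S6 through a double bond. S6 is a terminal atom, bonded to C3 alone, which puts the atom that has to join C7 and the atom that has to leave C7 on the same carbon. Now turn to the product. C7 bears S6, and S6 links the ring to C3. O1 is the terminal atom, bonded to C3 alone. O1-C3 rises to a double bond, and C3-S6 drops to a single bond.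

On geometries from B3LYP-D3(BJ)/def2-SVP throughout: electronic energies in the gas phase, with barriers from the reactant at its lowest located minimum. From M06-2X/def2-TZVP to ωB97M-V/def2-TZVP this step's barrier goes from 44.7 kcal/mol to 42.2 kcal/mol: by -2.5 kcal/mol. The median move among 253 steps of its class computed alike is -2.6 kcal/mol; the middle eight tenths reach from -2.8 kcal/mol to -2.4 kcal/mol: this step lies inside that span. For a next step computed alike expect the barrier at ωB97M-V/def2-TZVP within 0.2 kcal/mol of its barrier at M06-2X/def2-TZVP plus the class's median: the sum lay that near in eight of ten or more of the steps counted. Left as it stands, this step's 44.7 kcal/mol at M06-2X/def2-TZVP lies 2.5 kcal/mol from its barrier at ωB97M-V/def2-TZVP; counting the median in, the sum is 42.1 kcal/mol, the distance 0.1 kcal/mol: within the allowance. This step is one of the 253 steps counted.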